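The forecaster could see the structures and the bonds that change, and no number of the calculation. The step as drawn is `CC(=O)N(C)c1ccc(-[c:8]2[n:4][n:5][n:1](C)[n:9]2)cc1>>CC(=O)N(C)c1ccc([C:8]#[N+:9][N-:1]C)cc1.[N:4]#[N:5]`. The five-membered ring holds one carbon, C8, and four nitrogens, N4, N5, N1 and N9. C8 carries the aryl ring, which bears a methylated acetamido group in the para position, and N1 carries a methyl group. Two ring bonds break, C8-N4 and N1-N5. N4 and N5 leave as dinitrogen, while C8, N9 and N1 stay as a chain on the aryl ring. The step drawn here, read from left to right, is a loss of dinitrogen from a 2,5-disubstituted tetrazole to a nitrile imine.

From these structures the forecaster reasoned that the cost would lie in giving up the stabilization of the ring and in making a high-energy dipole. It reasoned that the strong triple bond of dinitrogen would repay that only in part. The forecaster expected the acetamido group to lower the barrier slightly. The forecaster concluded that the step would be endothermic, and that a late transition state should go with it, with both breaking bonds stretched. The forecaster reasoned that C8-N4 would carry the charge separation developing at C8, and that it would be longer than N1-N5 at the transition state. It guessed a figure for the barrier and one for each of these lengths.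

How many saddle points does the path need? The path has a single stage, and its saddle point has a single imaginary frequency of 408i cm-1. What happens to the length of each breaking bond on the way to that saddle point? The carbon-nitrogen bond goes from C8-N4 at 1.36 Å at the reactant end of the path to C8-N4 at 1.83 Å at the transition state. The forecast of 2.20 Å for C8-N4 is 0.37 Å longer than the calculated value. The nitrogen-nitrogen bond that breaks goes from N1-N5 at 1.33 Å at the reactant end of the path to N1-N5 at 2.16 Å at the transition state. The forecast of 1.90 Å for N1-N5 is 0.26 Å shorter than the calculated value. The forecast that C8-N4 would be longer than N1-N5 at the transition state does not hold.

Which motion carries the system across the saddle point? C8-N4 makes up 80% of the stretching of the two breaking bonds in the imaginary mode, and N1-N5 makes up 20% of the stretching of the two breaking bonds in the imaginary mode. A length leaves open how much bonding remains, and that needs a measure of its own. Bond orders are Wiberg bond orders in the IAO basis and charges are IAO charges, at B3LYP-D3(BJ)/def2-SVP. The saddle point has C8-N4 with a bond order of 0.50 at the transition state and N1-N5 with a bond order of 0.32. Of the bonds that remain, the same structure has N5-N4 with a bond order of 2.53 and C8-N9 with a bond order of 1.85. How far does that put each breaking bond along its change? C8-N4 has covered 63% of the way to its product bond order, and N1-N5 has covered 75% of the way to its product bond order. On average the two breaking bonds stand at 69% of their change in bond order. The blind forecast that the transition state would be late holds: this is a late transition state.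

That leaves the energy, and its convention has to be settled. Unless something else is named, an energy here is an electronic energy at ωB97M-V/def2-TZVP on geometries from B3LYP-D3(BJ)/def2-SVP in the gas phase, and a barrier is counted from the minimum at the reactant end of the path. What does the whole step cost from end to end? The calculation has a 28.9 kcal/mol reaction energy in electronic energy between the minima at the two ends of the path at ωB97M-V/def2-TZVP//B3LYP-D3(BJ)/def2-SVP in the gas phase. And how much does the height of the saddle point depend on the method? With the saddle point and the minima on both sides kept as optimised at B3LYP-D3(BJ)/def2-SVP, the barrier in electronic energy above the minimum at the reactant end of the path in the gas phase comes to 44.4 kcal/mol at B3LYP-D3(BJ)/def2-SVP, 43.2 kcal/mol at B3LYP-D3(BJ)/6-31G(d), 56.0 kcal/mol at ωB97X-D/def2-SVP, 52.5 kcal/mol at ωB97X-D/def2-TZVP and 52.4 kcal/mol at ωB97M-V/def2-TZVP. The blind forecast of 42.0 kcal/mol for the barrier in electronic energy above the minimum at the reactant end of the path at ωB97M-V/def2-TZVP//B3LYP-D3(BJ)/def2-SVP in the gas phase lies 10.4 kcal/mol under the calculated value.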